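In `CC(C)[C@H:6]([C:9]#[CH:1])[O:4][CH:5]=[CH2:2]` the carbon C6 carries three groups besides its hydrogen: an isopropyl group, the terminal alkyne C9-C1, and the oxygen O4. O4 in turn is bonded to a vinyl group, C5 and its methylene end C2. So a chain of six atoms runs from the alkyne terminus C1 through C9, C6, O4 and C5 to C2.

Which bonds must change to reach `CC(C)[CH:6]=[C:9]=[CH:1][CH2:2][CH:5]=[O:4]`? The two chain ends are joined there: C2-C1 forms. At the middle of the chain O4-C6 breaks. The bonds in between are redrawn: C5-O4 rises to a double bond and gives the aldehyde, while C2-C5 drops to a single bond. C6-C9 rises to a double bond, and the triple bond C9-C1 is drawn double in the product. C6, C9 and C1 thus make up an allene, with the isopropyl group still on C6.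

What shape does the saddle point have? In the optimised structure the reacting atoms form a ring of six atoms. That saddle point and the minima on both sides were located at B3LYP-D3(BJ)/def2-SVP in the gas phase; each other level named below is a single point on those geometries.

How high is the barrier, and by how much does the number differ when another level is taken? A convention is needed before any energy is quoted: what follows is electronic energy at B3LYP-D3(BJ)/def2-SVP in the gas phase wherever nothing else is named, with each barrier counted from the reactant at its lowest located minimum.

What does leaving out the D3(BJ) term do? Here, set against B3LYP-D3(BJ)/def2-SVP, B3LYP/def2-SVP//B3LYP-D3(BJ)/def2-SVP raises the barrier, counted from the reactant at its lowest located minimum, by 1.1 kcal/mol, both in electronic energy in the gas phase.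

And the third level? For it the calculation finds that, set against B3LYP-D3(BJ)/def2-SVP, ωB97X-D/def2-SVP//B3LYP-D3(BJ)/def2-SVP raises the barrier, counted from the reactant at its lowest located minimum, by 6.1 kcal/mol, both in electronic energy in the gas phase.

Which barriers stand behind these shifts? The geometry's own level yields a 28.0 kcal/mol barrier in electronic energy above the reactant at its lowest located minimum at B3LYP-D3(BJ)/def2-SVP in the gas phase. Next comes a 29.1 kcal/mol barrier in electronic energy above the reactant at its lowest located minimum at B3LYP/def2-SVP//B3LYP-D3(BJ)/def2-SVP in the gas phase. The third value is a 34.0 kcal/mol barrier in electronic energy above the reactant at its lowest located minimum at ωB97X-D/def2-SVP//B3LYP-D3(BJ)/def2-SVP in the gas phase.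

What does the step release or cost from one side to the other? The computed answer at the geometry's own level is a reaction energy in electronic energy between the separate, relaxed molecules of the two sides at B3LYP-D3(BJ)/def2-SVP in the gas phase that comes to -22.1 kcal/mol. The second level has a reaction energy in electronic energy between the separate, relaxed molecules of the two sides at B3LYP/def2-SVP//B3LYP-D3(BJ)/def2-SVP in the gas phase that comes to -23.2 kcal/mol. The third level comes with a reaction energy in electronic energy between the separate, relaxed molecules of the two sides at ωB97X-D/def2-SVP//B3LYP-D3(BJ)/def2-SVP in the gas phase that comes to -22.4 kcal/mol.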